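In `O=[C:6]=[CH2:1].C[CH:7](C)[CH:9](O)[OH:8]>>O[CH:9]=[O:8].C[CH:7](C)[C:6](=O)[CH3:1]`, the bonds to be made are H8-C1 and C7-C6, and the bonds to be broken are O8-H8 and C9-C7. This step is classed by the bonds that change in it: a carbon-carbon bond forms, a carbon-hydrogen bond forms, a carbon-carbon bond breaks, a hydrogen-oxygen bond breaks, a carbon-oxygen single bond becomes a double bond and a carbon-carbon double bond becomes a single bond; the other members are steps that start from two molecules, taken from a public data set and computed anew, that share this pattern. The class takes in which changing bonds share an atom and leaves out all else in a structure; in size the members go up to 10 non-hydrogen atoms. One partner is ketene, `[CH2:1]=[C:6]=O`: C1 is its methylene end, doubly bonded to C6, and C6 is the central carbon, which also carries the oxygen. The other partner is the geminal diol `C[CH:7](C)[CH:9](O)[OH:8]`. Its C9 bears two hydroxyl groups and a hydrogen, and O8 with H8 is one of those hydroxyl groups. C9 is joined to C7, the carbon of an isopropyl group, with two methyl groups and a hydrogen on it. The C9-O8 bond rises to a double bond, and the C1-C6 bond drops to a single bond. At the saddle point the reacting atoms form a ring of six atoms: H8, C1, C6, C7, C9 and O8. New in the products are formic acid, `[O:8]=[CH:9]O`, with its carbon-oxygen double bond at C9, and the ketone `[CH3:1][C:6](=O)[CH:7](C)C`, where C1 is a methyl group and C6 holds C1, C7 and the carbonyl oxygen. One level throughout, B3LYP-D3(BJ)/def2-SVP, gas phase, geometries and harmonic frequencies included; in this class two molecules meet at the saddle point; each barrier is taken from the separated molecules. At absolute zero the vibrations still hold energy, the zero-point energy; its change up to the saddle point corrects the electronic barrier. -0.8 kcal/mol: that is the correction of this step, whose barrier is 54.5 kcal/mol in electronic energy and 53.7 kcal/mol with zero-point energy. 67 of this class's steps give a median correction of -2.2 kcal/mol; their middle four fifths span -3.3 kcal/mol to -1.3 kcal/mol; the step told here lies over that range. A margin of 1.1 kcal/mol around the electronic barrier less 2.2 kcal/mol took in at least four in five of these steps: keep it for a further step. Tried on this step: 54.5 kcal/mol with 2.2 kcal/mol taken off comes to 52.3 kcal/mol; the calculation gives 53.7 kcal/mol: 1.4 kcal/mol off, outside the margin. This step's electronic barrier is better taken from ωB97M-V/def2-TZVP, which on the same geometries gives 66.0 kcal/mol.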